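The bonds that have to be made and broken are named by the labels of `[H]/[N:3]=[CH:4]/[CH:7](C)[CH2:2][CH2:6]N>>C/[CH:7]=[CH:4]\[NH2:3].N[CH:6]=[CH2:2]`: N3-H6 forms, and H6-C6 and C7-C2 break. What is called its class here: steps of two public data sets, computed anew, whose bonds form, break and change in order between the same elements and in the same pattern as this one's. The reactant `[H]/[N:3]=[CH:4]/[CH:7](C)[CH2:2][CH2:6]N` is one open-chain molecule with a nitrogen function at each end. At one end stands an imine: N3 carries one hydrogen and a double bond to C4, and C4 carries one hydrogen. C4 is bonded to C7, the branch point of the chain, which bears a methyl group and one hydrogen. From C7 the chain runs through the methylene carbon C2 to C6, the carbon at the other end. C6 bears a primary amino group and two hydrogens, of which H6 is one. The hydrogen H6 passes from C6 to the imine nitrogen N3. The atoms N3, C4, C7, C2, C6 and H6 are the reacting atoms, and at the saddle point they form a ring of six atoms. The methyl group on C7 and the amino group on C6 are attached to reacting atoms, and none of the bonds within these two groups changes. Breaking C7-C2 cuts the chain in two, and one molecule gives two. In the enamine `C/[CH:7]=[CH:4]\[NH2:3]`, C4-C7 rises to a double bond and N3-C4 drops to a single bond, and N3 now bears two hydrogens. In the second enamine `[CH2:2]=[CH:6]N`, C6-C2 rises to a double bond, C6 now bears one hydrogen beside its amino group, and C2 is a methylene end. Gas phase, electronic energies, barriers from the minimum at the reactant end of the path; the geometries come from B3LYP-D3(BJ)/def2-SVP. The barrier of this step: 52.4 kcal/mol at B3LYP/def2-SVP; 51.3 kcal/mol at B3LYP-D3(BJ)/def2-SVP; the move, -1.1 kcal/mol. Over 41 steps of the class, computed alike, that change has a median of -0.8 kcal/mol; its middle eight tenths run from -1.3 kcal/mol to -0.3 kcal/mol: this step lies inside that span. Add the class's median to a barrier at B3LYP/def2-SVP: in eight of ten or more of these steps the sum lay within 0.5 kcal/mol of the barrier at B3LYP-D3(BJ)/def2-SVP; on a next step of the class allow for as much. For this step the sum is 51.6 kcal/mol and the barrier at B3LYP-D3(BJ)/def2-SVP 51.3 kcal/mol: 0.3 kcal/mol apart, within the allowance; with nothing added the two barriers lie 1.1 kcal/mol apart; this step is one of the 41 steps counted.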